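`c1c(Cl)c2c(cc1[C:10](=[O:7])[N:9]1[CH2:1][C@H:5]([c:2]3ccccc3)[C@@H:6]([CH2:4][CH2:3]1)[NH:8]C(=O)c1n(nc(C(F)(F)F)c1)C)nccn2`

Around the ring sit three substituents: a phenyl group joined through C2 to C5, an amide nitrogen N8 on C6, and an acyl carbon C10 on the ring nitrogen N9. C10 carries the carbonyl oxygen O7 and a chlorinated quinoxaline, while N8 leads to a second carbonyl attached to a pyrazole bearing methyl and trifluoromethyl groups. The whole molecule is `c1c(Cl)c2c(cc1[C:10](=[O:7])[N:9]1[CH2:1][C@H:5]([c:2]3ccccc3)[C@@H:6]([CH2:4][CH2:3]1)[NH:8]C(=O)c1n(nc(C(F)(F)F)c1)C)nccn2`. On the far side of the ring, C3 and C4 carry only hydrogens, as does C1, which links N9 to C5. The motion is a piperidine ring passing out of its chair. The fold runs through the ring atoms C4, C3, N9, C1, C5 and C6, and the substituents travel with them. Both geometries and energies were produced by the neural network potential OrbMol v2. The drawing fixes the bonds and the configuration at the adjacent stereocentres C5 and C6, yet it leaves several questions open.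

Which way do the groups on C5 and C6 point in the starting chair? C2 on C5 is axial and N8 on C6 is equatorial in the starting chair. Which of the two chairs has the lower energy? Whether this chair is the lower of the two was not computed. Which forms bound this step? The two minima are a chair and a boat-like form. The step ends short of the inverted chair, which was left out. How deeply does the ring fold along the path? The total pucker of the ring is 0.53 Å in the chair, 0.58 Å at the saddle and 0.72 Å in the boat-like form. What happens at N9, the ring atom that carries the acyl group? At the transition state the sum of the three bond angles at N9 comes to 357°; it is about 355° in the chair and about 360° in the boat-like form. How does the amide link N9-C10 respond? The departure from flat about N9-C10 is about 5° in the transition state.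

The energies complete the account of this path. The potential imitates ωB97M-V with def2-TZVPD. The path has one barrier and one end point. Barriers count from the starting form, in gas-phase electronic energy, unless noted. The ring crosses a saddle point 8.9 kcal/mol above the start in electronic energy. The path started from one starting conformer. The thermal treatment gives 8.8 kcal/mol as the free energy of activation at 298 K (Grimme's treatment of low modes). Counted from the start, the final form is 5.8 kcal/mol higher in electronic energy. In free energy at 298 K the end lies at 5.7 kcal/mol against the start. The boat-like form faces a barrier of 3.1 kcal/mol in electronic energy for the way back.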